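`C[C:7]1=[C:1](c2ccoc2)[CH2:5][CH:3]=[CH:4][CH2:10]1`

A methyl group sits on C7 and a furan ring on C1, joined through a ring carbon that does not touch the furan oxygen, in the reaction `C[C:7]1=[C:1](c2ccoc2)[CH2:5][CH:3]=[CH:4][CH2:10]1>>C[c:7]1[c:1](-c2ccoc2)[cH:5][cH:3][cH:4][cH:10]1.[H][H]`. As drawn, from left to right, this step is a loss of dihydrogen from a cyclohexa-1,4-diene to an arene.

What stands on each side? On the left stands a six-membered carbon ring. Its two double bonds are C1-C7 and C4-C3, and C5 and C10 are its two methylene carbons. C5 is bonded to C1 and C3, and C10 to C7 and C4. On the right stand two molecules: the arene, a benzene ring with its two substituents on neighbouring carbons, and dihydrogen.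

Which bonds are gone, and which is new? C5-H5 and C10-H10 break, one at each methylene carbon. H5-H10 forms and joins two hydrogens drawn on separate carbons. Two carbons lie between C5 and C10 on each way round the ring.

What becomes of the ring bonds? C5-C1, C5-C3, C7-C10 and C10-C4, drawn single on the left, gain double-bond character in the arene. C1-C7 and C4-C3, drawn double on the left, become arene ring bonds of the same kind.

The geometries come from B3LYP-D3(BJ)/def2-SVP and stay the same at both levels; the comparison is of electronic energies in the gas phase; by reaction energy is meant the difference between the separate, relaxed molecules of the two sides. From B3LYP-D3(BJ)/def2-SVP to ωB97M-V/def2-TZVP this step's reaction energy goes from -1.3 kcal/mol to 1.5 kcal/mol; the shift is +2.8 kcal/mol; the reaction energy's sign turns between the two levels. Over 117 counted steps of this class, the median shift is +2.7 kcal/mol, with eight of ten between +2.3 kcal/mol and +3.5 kcal/mol; this step, one of those counted, lies inside that span. On a further step of the class, the class's rule gives its reaction energy at ωB97M-V/def2-TZVP as the one at B3LYP-D3(BJ)/def2-SVP plus 2.7 kcal/mol, with a margin of 0.8 kcal/mol, as far as that span reaches from the median; it is the shift's spread that the margin measures: how near either level comes to the true value is another matter. This step by the rule: -1.3 kcal/mol plus 2.7 kcal/mol comes to 1.4 kcal/mol; the value computed at ωB97M-V/def2-TZVP is 1.5 kcal/mol, a gap of 0.1 kcal/mol, inside the margin.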